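The ring of atoms in which the bonds change belongs to this step: `C(CO[CH3:6])N[CH:3]=[O:5]>>C1CO[CH2:6][C@H:3]([OH:5])N1`.

This step is classed by the bonds that change in it: a carbon-carbon bond forms, a hydrogen-oxygen bond forms, a carbon-hydrogen bond breaks and a carbon-oxygen double bond becomes a single bond; the other members are steps that start from one molecule, taken from two public data sets and computed anew, that share this pattern. In the steps of one class the same bonds change and the same ones share an atom; the members have at most 10 non-hydrogen atoms.

Which atoms make up that ring? At the transition state it has four members: C3, O5, H6 and C6.

What does the reactant hold at these atoms? The reactant is a formamide whose nitrogen carries a two-carbon chain ending in a methoxy group. C3 is the formyl carbon: it bears one hydrogen, the amide nitrogen and the doubly bound O5. C6 is the methyl carbon of the ether, bound to the ether oxygen and to three hydrogens, one of which is H6.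

Which bonds change between them? C6-H6 breaks and O5-H6 forms, with H6 bound to the former carbonyl oxygen in the product. C6-C3 forms between the methyl carbon and the formyl carbon, and C3-O5 drops to a single bond.

What is new in the product? The new bond C6-C3 closes a six-membered morpholine ring, which holds the ether oxygen and the nitrogen. C3 is now a ring carbon and a stereocentre as drawn, bearing a hydroxyl group, one hydrogen and the nitrogen, and C6 is a ring methylene group.

Both barriers count from the minimum at the reactant end of the path, at B3LYP-D3(BJ)/def2-SVP, with geometries and harmonic frequencies of that level, as an ideal gas at 298.15 K and 1 atm; in this class one molecule passes through the saddle point. A free energy of activation holds more than the electronic barrier: the changes in zero-point energy and thermal enthalpy, and the entropy change times minus the temperature. This step's barrier goes from 85.0 kcal/mol in electronic energy to 84.1 kcal/mol in free energy: by -0.9 kcal/mol. In the 96 steps counted for this class the median correction is -2.3 kcal/mol, four in five from -3.3 kcal/mol to -1.1 kcal/mol; this step's correction lies over that range. The rule to carry over: electronic barrier less 2.3 kcal/mol gives the barrier in free energy, within 1.2 kcal/mol for at least four in five counted steps. The rule's answer for this step is 82.7 kcal/mol, the calculated barrier 84.1 kcal/mol; they part by 1.4 kcal/mol: outside the margin.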